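I look at the drawing and read off what stands where: `C[C:1]([CH:9]=[CH2:2])=[CH2:5].C/[N:8]=[CH:3]/C1CC1>>C[C:1]1=[CH:9][CH2:2][C@H:3](C2CC2)[N:8](C)[CH2:5]1`. The methyl group sits on C1, one of the two inner carbons of the diene. The other inner carbon, C9, carries a single hydrogen. C2 and C5 are the methylene ends. In the partner, a methyl group stands on N8 and the cyclopropyl group on C3, and C3 carries one hydrogen.

As drawn, from left to right, this step is a hetero-Diels-Alder reaction of a diene with a heterodienophile.

I pair the atoms now. C2 meets C3, and C5 meets N8. C2-C3 forms. C5-N8 forms. That makes two new bonds. C3-N8 drops to a single bond. C1-C5 and C2-C9 each drop to a single bond, and C9-C1 rises to a double bond. The product as drawn is a six-membered ring with the methyl group on C1 and the cyclopropyl group on C3.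

The saddle point and the minima on both sides were optimised at B3LYP-D3(BJ)/def2-SVP. At that saddle point the reacting atoms form a ring of six atoms, and the transition state is exo. Every other level here is a single point on those geometries. I have questions, then. How high is the barrier at each level? What reaction energy does each level give? How far does each level stand from the geometry's own?

I fix the convention now: what follows is electronic energy at B3LYP-D3(BJ)/def2-SVP in the gas phase, with each barrier counted from the separated molecules, wherever nothing else is named. I begin with the geometry's own level, which gives a barrier of 20.8 kcal/mol above the separated molecules, in electronic energy at B3LYP-D3(BJ)/def2-SVP in the gas phase. Next I take another functional with another basis set. That calculation gives a barrier of 26.0 kcal/mol above the separated molecules, in electronic energy at M06-2X/def2-TZVP//B3LYP-D3(BJ)/def2-SVP in the gas phase. One level remains, and it has the basis set of the geometry's own level. Here I find a barrier of 23.5 kcal/mol above the separated molecules, in electronic energy at ωB97X-D/def2-SVP//B3LYP-D3(BJ)/def2-SVP in the gas phase.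

Now I turn to the two ends of the path. I keep the same order of levels. The geometry's own level gives a -32.6 kcal/mol reaction energy between the separate, relaxed molecules of the two sides, in electronic energy at B3LYP-D3(BJ)/def2-SVP in the gas phase. The second level gives a -31.8 kcal/mol reaction energy between the separate, relaxed molecules of the two sides, in electronic energy at M06-2X/def2-TZVP//B3LYP-D3(BJ)/def2-SVP in the gas phase. The third gives a -40.4 kcal/mol reaction energy between the separate, relaxed molecules of the two sides, in electronic energy at ωB97X-D/def2-SVP//B3LYP-D3(BJ)/def2-SVP in the gas phase.

Back to the barrier, and to the gap between levels. I write the second level down beside the geometry's own. Set against B3LYP-D3(BJ)/def2-SVP, M06-2X/def2-TZVP//B3LYP-D3(BJ)/def2-SVP raises the barrier, counted from the separated molecules, by 5.2 kcal/mol; both barriers are in electronic energy in the gas phase. The third level gets the same treatment. Set against B3LYP-D3(BJ)/def2-SVP, ωB97X-D/def2-SVP//B3LYP-D3(BJ)/def2-SVP raises the barrier, counted from the separated molecules, by 2.7 kcal/mol; both barriers are in electronic energy in the gas phase.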